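`C[Si](C)(C)CC[c:6]1[n:1][n:7][n:8](C)[n:3]1>>C[Si](C)(C)CC[C:6]#[N+:3][N-:8]C.[N:7]#[N:1]` and `CCCC[c:6]1[n:1][n:7][n:8](C)[n:3]1>>CCCC[C:6]#[N+:3][N-:8]C.[N:1]#[N:7]`.

Each of the two reactions drawn here, read from left to right, is a loss of dinitrogen from a 2-substituted tetrazole to a nitrile imine.

What stays the same in the (trimethylsilyl)methyl member and the propyl member is the ring and all that happens to it. Each reactant is a tetrazole: a five-membered ring of one carbon and four nitrogens, linked in the order C6, N1, N7, N8, N3 and back to C6. A methyl group stands on N8, and C6 carries the side chain. Two ring bonds break, C6-N1 and N8-N7, and no bond forms between atoms that were apart. N1 and N7 leave as dinitrogen, where N7-N1 is a triple bond. The other product is a nitrile imine with the chain C6, N3, N8: C6-N3 is drawn as a triple bond, N3 bears a positive formal charge, and N8 bears a negative one and keeps its methyl group. In both members the side chain begins with a methylene group on C6. The one group that is changed stands on this methylene: (trimethylsilyl)methyl in one member, propyl in the other. It sits further off, with the methylene between it and C6, on no atom whose bonds break but on one next to such an atom.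

The two barriers have the same kind of zero: the reactant at its lowest located minimum; the energies in both media rest on the geometries optimised in the gas phase; no lower barrier is named where the two lie within 1.0 kcal/mol; the barriers are given in electronic energy, all of them at B3LYP-D3(BJ)/def2-SVP.

In the gas phase the calculation gives 45.1 kcal/mol for the (trimethylsilyl)methyl member and 44.0 kcal/mol for the propyl member, a gap of 1.1 kcal/mol with the propyl member as the lower.

The (trimethylsilyl)methyl member's barrier stands at 47.7 kcal/mol and the propyl member's at 47.0 kcal/mol in a conductor-like polarizable continuum model of acetonitrile; the gap, 0.7 kcal/mol, is too close to call.

The barriers move by +2.6 kcal/mol for the (trimethylsilyl)methyl member and by +3.0 kcal/mol for the propyl member between the gas phase and the conductor-like model of acetonitrile; the gap, the propyl member's barrier less the (trimethylsilyl)methyl member's, goes from -1.1 kcal/mol to -0.7 kcal/mol: a move of 0.4 kcal/mol.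

Across 46 counted pairs of 46 reactions in this class, the same change of medium moves a barrier by 3.0 kcal/mol in the median and a pair's gap by 0.4 kcal/mol, sizes without sign; eight of ten gaps move by 1.3 kcal/mol or less; among the 30 pairs with a called gap in the gas phase the order is the same in the conductor-like model of acetonitrile for 24, the other way round for none and too close to call for 6; this pair is one of those counted.

Turning to a further pair of the class, carry the gap over from the gas phase to the conductor-like model of acetonitrile unchanged and allow 1.3 kcal/mol, which covers eight cases of ten; the barriers themselves move at least twice as far: 3.0 kcal/mol in the median against 0.4 kcal/mol; these numbers are on the change of medium alone, not on how true the continuum model is.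

This pair's gap moves by 0.4 kcal/mol, within the allowance of 1.3 kcal/mol; the propyl member has the lower barrier in the gas phase; in the conductor-like model of acetonitrile the two are too close to call.

How often such an estimate holds was counted on some computed cases of the class; for further cases it may hold less often.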